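In the three-membered ring of `N#C[C:6]1(C#N)[CH2:7][N:5]1c1ccc(-c2c(F)c(F)c(F)c(F)c2F)cc1`, C6 carries two cyano groups, C7 is a methylene carbon, and N5 carries a phenyl ring with a pentafluorophenyl group at its para position. The step as drawn is `N#C[C:6]1(C#N)[CH2:7][N:5]1c1ccc(-c2c(F)c(F)c(F)c(F)c2F)cc1>>N#C[C-:6](C#N)[N+:5](c1ccc(-c2c(F)c(F)c(F)c(F)c2F)cc1)=[CH2:7]`.

The step drawn here, read from left to right, is a ring opening of an aziridine to an azomethine ylide.

Which bonds have to change? C6-C7 breaks, and it is a ring bond, so the three-membered ring opens. N5-C7 rises to a double bond. The nitrogen stays bonded to both carbons, and the drawn product has a formal positive charge on N5 and a formal negative charge on C6.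

By bond order is meant the Wiberg bond order in the IAO basis, by charge the IAO charge, at B3LYP-D3(BJ)/def2-SVP.

How long is the breaking bond at the saddle point? The optimised structures have a C6-C7 distance of 1.52 Å at the reactant end of the path and a C6-C7 distance of 2.01 Å at the transition state.

How much of the old bond remains there, and what has become of the new double bond? The saddle point shows C6-C7 with a bond order of 0.51 and N5-C7 with a bond order of 1.23. C6-C7 has covered 58% of the way to its product bond order.

Where does that put the saddle point between the two ends? This is a central transition state, and the path has a single stage.

The drawn product places a negative formal charge on C6. Does C6 take on electrons on the way to the saddle point? The calculation has a charge of 0.05 e on C6 at the reactant end of the path and a charge of -0.04 e on C6 at the transition state. The methylene end, for its part, shows a charge of -0.12 e on C7 at the reactant end of the path and a charge of -0.10 e on C7 at the transition state.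

How high is the climb to this point? Energies are given in free energy (harmonic, 1 M) at ωB97M-V/def2-TZVP//B3LYP-D3(BJ)/def2-SVP in the gas phase, unless something else is named, and a barrier is counted from the reactant at its lowest located minimum. Opening the ring here faces a barrier in free energy (harmonic, 1 M) above the reactant at its lowest located minimum at ωB97M-V/def2-TZVP//B3LYP-D3(BJ)/def2-SVP in the gas phase that comes to 31.2 kcal/mol.

And where does the step end? The path closes with a reaction energy of 6.7 kcal/mol in free energy (harmonic, 1 M) between the separate, relaxed molecules of the two sides at ωB97M-V/def2-TZVP//B3LYP-D3(BJ)/def2-SVP in the gas phase.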